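`O=[c:6]1[o:2][c:1](-c2ccc(Oc3ccccc3)s2)[n:9][s:4]1`

The reactant holds a five-membered ring. C6 is bonded to O2 and S4 and carries a carbonyl oxygen. C1 is bonded to O2 and N9 and carries a thiophene ring, and N9 and S4 are bonded to each other. A phenoxy group sits on the thiophene, at the other carbon next to its sulfur. The step as drawn is `O=[c:6]1[o:2][c:1](-c2ccc(Oc3ccccc3)s2)[n:9][s:4]1>>O=[C:6]=[O:2].c1ccc(Oc2ccc([C:1]#[N+:9][S-:4])s2)cc1`. As drawn, from left to right, this step is a loss of carbon dioxide from a 1,3,4-oxathiazol-2-one to a nitrile sulfide. Two bonds break, C1-O2 and S4-C6. C6 and O2 leave with the carbonyl oxygen as carbon dioxide, while C1, N9 and S4 stay on the thiophene as the nitrile sulfide.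

The forecaster reasoned that the ring would lose its delocalization and that two bonds would have to stretch at once. It reasoned that the very stable double bonds of carbon dioxide and the triple bond of the nitrile sulfide would offset that cost. The thienyl group on C1 was expected to lower the barrier a little. The forecaster argued that the stable carbon dioxide would stand against a high-energy dipole and a delocalized reactant ring. These effects should largely cancel, and the step should end uphill on the electronic surface.

How high the saddle point stands is the next question. The level is ωB97M-V/def2-TZVP//B3LYP-D3(BJ)/def2-SVP in the gas phase and the energies are given in electronic energy, unless something else is named; a barrier is counted from the reactant at its lowest located minimum. The calculation locates the saddle point at a barrier of 40.2 kcal/mol in electronic energy above the reactant at its lowest located minimum at ωB97M-V/def2-TZVP//B3LYP-D3(BJ)/def2-SVP in the gas phase. The blind forecast of 32.0 kcal/mol for the barrier in electronic energy above the reactant at its lowest located minimum at ωB97M-V/def2-TZVP//B3LYP-D3(BJ)/def2-SVP in the gas phase came out 8.2 kcal/mol too low.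

What other levels give comes next. Keeping the structures of the saddle point and of the minima on both sides as B3LYP-D3(BJ)/def2-SVP gave them, the barrier in electronic energy above the reactant at its lowest located minimum in the gas phase is 33.4 kcal/mol at B3LYP-D3(BJ)/def2-SVP, 39.8 kcal/mol at M06-2X/def2-TZVP, 36.7 kcal/mol at ωB97X-D/6-311+G(d,p), 39.5 kcal/mol at ωB97X-D/def2-TZVP and 40.2 kcal/mol at ωB97M-V/def2-TZVP. Each of these values can also be read as a shift from the level of the geometry. Set against B3LYP-D3(BJ)/def2-SVP, M06-2X/def2-TZVP//B3LYP-D3(BJ)/def2-SVP raises the barrier, counted from the reactant at its lowest located minimum, by 6.4 kcal/mol, both in electronic energy in the gas phase. In the same terms, set against B3LYP-D3(BJ)/def2-SVP, ωB97X-D/def2-TZVP//B3LYP-D3(BJ)/def2-SVP raises the barrier, counted from the reactant at its lowest located minimum, by 6.1 kcal/mol, both in electronic energy in the gas phase. Likewise, set against B3LYP-D3(BJ)/def2-SVP, ωB97X-D/6-311+G(d,p)//B3LYP-D3(BJ)/def2-SVP raises the barrier, counted from the reactant at its lowest located minimum, by 3.3 kcal/mol, both in electronic energy in the gas phase.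

The continuum media come last. Going from the gas phase to a conductor-like polarizable continuum model of acetonitrile at B3LYP-D3(BJ)/def2-SVP, in electronic energy, lowers the barrier, counted from the reactant at its lowest located minimum, by 2.5 kcal/mol, and going from the gas phase to the SMD (solvation model based on density) continuum model of acetonitrile at B3LYP-D3(BJ)/def2-SVP, in electronic energy, lowers the barrier, counted from the reactant at its lowest located minimum, by 2.3 kcal/mol. For the other solvent, going from the gas phase to a conductor-like polarizable continuum model of toluene at B3LYP-D3(BJ)/def2-SVP, in electronic energy, lowers the barrier, counted from the reactant at its lowest located minimum, by 1.3 kcal/mol, and going from the gas phase to the SMD (solvation model based on density) continuum model of toluene at B3LYP-D3(BJ)/def2-SVP, in electronic energy, lowers the barrier, counted from the reactant at its lowest located minimum, by 1.4 kcal/mol.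

The step shows a reaction energy in electronic energy between the minima at the two ends of the path at ωB97M-V/def2-TZVP//B3LYP-D3(BJ)/def2-SVP in the gas phase that comes to 17.9 kcal/mol. The calculation also has a reaction energy in electronic energy between the minima at the two ends of the path at B3LYP-D3(BJ)/def2-SVP in the gas phase that comes to 8.0 kcal/mol. The same step shows a reaction energy in electronic energy between the separate, relaxed molecules of the two sides at ωB97M-V/def2-TZVP//B3LYP-D3(BJ)/def2-SVP in the gas phase that comes to 22.1 kcal/mol. Concerning the energy of the whole step, the blind forecast of 6.0 kcal/mol for the reaction energy in electronic energy between the separate, relaxed molecules of the two sides at ωB97M-V/def2-TZVP//B3LYP-D3(BJ)/def2-SVP in the gas phase came out 16.1 kcal/mol too low.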